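`COC(=O)[C@@:5]12[C@](C)(SC)C[C@@H:9]([CH:3]=[N:6]1)[N:1]=[N:8]2`

A: C5 carries the ester group and stands next to the ring carbon with the methyl and methylthio groups. C9 is a methine joined to C3, and C3 is the imine carbon bonded to N6. An azo bridge, N1 and N8, spans C5 and C9.

B: Write out the step.

A: `COC(=O)[C@@:5]12[C@](C)(SC)C[C@@H:9]([CH:3]=[N:6]1)[N:1]=[N:8]2>>COC(=O)[C:5]1=[N:6][CH:3]=[CH:9]C[C@@]1(C)SC.[N:1]#[N:8]`

The step drawn here, read from left to right, is a retro-Diels-Alder loss of dinitrogen from the bicyclic adduct of an azine and an alkene.

B: Which bonds change?

A: Two bonds break, C5-N8 and N1-C9, and N1 and N8 leave as dinitrogen. In the ring, C5-N6 rises to a double bond, C9-C3 rises to a double bond, and C3-N6 drops to a single bond; in the departing bridge, N1-N8 rises to a triple bond.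

B: What should one expect from these structures?

A: The forecaster reasoned that the ester group at C5 would take up electron density as the bond there lengthened. It concluded that C5-N8 should stretch first and N1-C9 should follow. It also expected a single transition state with no intermediate, a path in one stage.

B: And the position of that transition state?

A: The forecaster argued that both carbon-nitrogen bonds would have to stretch before the nitrogen-nitrogen bond could shorten. It expected a central transition state on those grounds.

B: The height?

A: The forecaster thought that two bonds would weaken before the payoff of dinitrogen arrived. It expected the ester group and the imine to lower the barrier from the simple unsubstituted case.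

B: Now the calculation. On what footing do its numbers stand?

A: The level is B3LYP-D3(BJ)/def2-SVP in the gas phase and the energies are given in electronic energy, unless something else is named; a barrier is counted from the minimum at the reactant end of the path. The bond orders are of Wiberg's kind, in the IAO basis.

B: Where does the transition state lie?

A: The transition state lies at 24% of the stretch of the path in which the bonds change. Watch C5-N8 and N1-C9: 24% into the stretch of the path in which the bonds change, the electronic energy at B3LYP-D3(BJ)/def2-SVP in the gas phase stands at 5.4 kcal/mol above the minimum at the reactant end of the path; C5-N8 is 1.81 Å long (bond order 0.57), N1-C9 is 1.80 Å long (0.60). Regarding the saddle point, the blind forecast that the transition state would be central does not hold: the two breaking bonds have made 36% of their change in bond order at the transition state, on average: by that measure (under 40% early, over 60% late) it is early; where it lies on the way, in per cent of the stretch, is another measure.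

B: How high is it?

A: The climb comes out as a barrier of 8.8 kcal/mol in electronic energy above the minimum at the reactant end of the path at ωB97M-V/def2-TZVP//B3LYP-D3(BJ)/def2-SVP in the gas phase. The path's own profile has a barrier of 5.4 kcal/mol in electronic energy above the minimum at the reactant end of the path at B3LYP-D3(BJ)/def2-SVP in the gas phase. The blind forecast of 31.0 kcal/mol for the barrier in electronic energy above the minimum at the reactant end of the path at B3LYP-D3(BJ)/def2-SVP in the gas phase lies 25.6 kcal/mol over the calculated value.

B: What sequence do C5-N8 and N1-C9 keep?

A: The blind forecast that C5-N8 would change before N1-C9 along the path does not hold: along the path C5-N8 and N1-C9 change together.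

B: How many stages does the path have?

A: The forecast that the path would run in one stage holds: the path runs in one stage.

B: One more look at C5-N8 and N1-C9?

A: 73% into the stretch of the path in which the bonds change, the electronic energy at B3LYP-D3(BJ)/def2-SVP in the gas phase stands at 15.8 kcal/mol below the minimum at the reactant end of the path; C5-N8 is 2.25 Å long (bond order 0.11), N1-C9 is 2.32 Å long (0.10). The point at 73% of that stretch is not the path's end: its energy stands 23.2 kcal/mol above the minimum at the product end of the path. The calculation gives a reaction energy of -39.0 kcal/mol in electronic energy between the minima at the two ends of the path at B3LYP-D3(BJ)/def2-SVP in the gas phase.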